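I take the drawing as it stands: `c1c(ncc(-c2ccc3OC(N)=C(C(OCC#C)=O)[C@@H](CC(OC[C:2]#[CH:7])=O)c3c2)c1)F.c1cc(C[N:8]=[N+:3]=[N-:9])ccc1F>>c1c(cnc(c1)F)-c1cc2[C@H](CC(=O)OC[c:2]3[cH:7][n:8](Cc4ccc(F)cc4)[n:3][n:9]3)C(=C(Oc2cc1)N)C(OCC#C)=O`. C7 is the terminal alkyne carbon and carries one hydrogen. C2 is its alkyne neighbour and carries the methylene group that joins it to an ester oxygen. On the azide, N8 carries the fluorobenzyl group, N3 is the central nitrogen and N9 is the terminal one. The other ester group, on the ring, has an alkyne of its own, and that alkyne is unchanged in the product. Read left to right, the step is a cycloaddition of an azide to a terminal alkyne that gives the 1,4-triazole. Two bonds form: C7-N8 and C2-N9. The product has a new five-membered triazole ring.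

Now my questions. How long is each new bond at the transition state, and which is shorter? How high does the barrier lie, and where does the step end? I take them one at a time. The neural network potential OrbMol v2 yielded both energies and geometries. The potential mimics ωB97M-V/def2-TZVPD. A small network trained on similar steps at the potential's target DFT level corrected geometries and energies alike.

I begin with the lengths: C7-N8 at the saddle, 2.12 Å, is shorter than C2-N9, 2.16 Å. The finished triazole shows C7-N8 measuring 1.35 Å at the end of the path and a C2-N9 distance of 1.36 Å in the path's last minimum.

On to the energy. I fix the convention: gas-phase electronic energy is meant, counted from the separate molecules. The climb comes out as a 13.4 kcal/mol barrier. For the balance of the step, I have a -83.5 kcal/mol reaction energy between the separate, relaxed molecules of the two sides. A single starting conformer underlies the barrier.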